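On the board we have `COc1cccc(/[C:2](=[CH:5]/[CH:9]=[N:4]/C)[CH3:6])c1>>COc1cccc([C:2](/[CH:5]=[CH:9]\[NH:4]C)=[CH2:6])c1`. Start on the left. C2 carries an aryl ring with a methoxy group meta to the point of attachment, and C2 also carries the methyl carbon C6, which holds H6. C2 is double-bonded to C5, C5 is joined to C9, and C9 is double-bonded to N4, which bears a methyl group of its own.

Now the right side. The former H6 stands on N4 there, so the H6-C6 bond breaks and the H6-N4 bond forms. In the drawing C6-C2 rises to a double bond and C5-C9 rises to a double bond, while C2-C5 drops to a single bond and C9-N4 drops to a single bond.

The step drawn here, read from left to right, is a [1,5] sigmatropic shift of hydrogen from a methyl group, cis to the imine carbon and facing the lone pair of nitrogen, to the nitrogen of a 1-azadiene, giving a dienamine.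

What should we make of that before any numbers? The forecaster reasoned that the bond from C6 to H6 was strong. It reasoned that the cyclic array would have to bend to bring H6 within reach of N4. The forecaster judged that the lone pair on N4 would ease the shift only modestly. The forecaster pictured H6 shared between C6 and N4 at the saddle point, and it expected the two bonds to change in concert. The forecaster judged the overall change close to thermoneutral, so the transition state should be central. A single smooth stage through one saddle should carry the whole path.

Now we walk the path from the reactant end. The level is B3LYP-D3(BJ)/def2-SVP in the gas phase, the energies are given in electronic energy and a barrier is counted from the minimum at the reactant end of the path, unless something else is named. Bond orders are Wiberg bond orders in the IAO basis.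

Where does the transition state lie? 44% of the stretch of the path in which the bonds change lies before the transition state. On the position of that saddle, the blind forecast that the transition state would be central holds: judged by how far the bond changes have come at the transition state, 52% on average (under 40% early, over 60% late), the transition state is central; the per cent of the stretch says where it lies on the way, which is another measure.

How high does it stand? The calculation gives a barrier that comes to 27.9 kcal/mol above the minimum at the reactant end of the path, in electronic energy at ωB97M-V/def2-TZVP//B3LYP-D3(BJ)/def2-SVP in the gas phase. The path's own profile has a barrier that comes to 24.5 kcal/mol above the minimum at the reactant end of the path, in electronic energy at B3LYP-D3(BJ)/def2-SVP in the gas phase. The blind forecast of 33.0 kcal/mol for the barrier in electronic energy above the minimum at the reactant end of the path at B3LYP-D3(BJ)/def2-SVP in the gas phase proved 8.5 kcal/mol too high.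

How do H6-C6 and H6-N4 stand at that point? H6-C6 and H6-N4 are about equally far along at the transition state. For each bond on its own, H6-C6 has made half of its change by 42% of the stretch of the path in which the bonds change, and H6-N4 has made half of its change by 44% of that stretch. As to the sequence, the blind forecast that the two bonds would change together along the path is left without a verdict here.

Next we look at H6 between C6 and N4: once 53% of the stretch of the path in which the bonds change lies behind, the electronic energy at B3LYP-D3(BJ)/def2-SVP in the gas phase has come to 21.8 kcal/mol above the minimum at the reactant end of the path; H6-N4 measures 1.17 Å (bond order 0.62), H6-C6 measures 1.55 Å (0.26). Then the same atoms once more: once 100% of that stretch lies behind, the energy has come to 9.1 kcal/mol; H6-N4 measures 1.02 Å (bond order 0.83), H6-C6 measures 1.94 Å (0.05).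

The path goes on beyond the point at 100% of that stretch: the energy there is still 6.3 kcal/mol above the minimum at the product end of the path. The calculation finds a reaction energy that comes to 2.8 kcal/mol between the minima at the two ends of the path, in electronic energy at B3LYP-D3(BJ)/def2-SVP in the gas phase. The blind forecast that the path would run in one stage holds: the path runs in one stage.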